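I start with what stays put. The chlorinated benzene ring, the fused ring with its ketone, its ethyl group and its cyclopentyl group, the ether arm that ends in a carboxylic acid, and the methyl ester all pass through untouched. Here is the step: `[Pd:2](<-[C:1]1N(C)C(C)=C(N1C)C)([C@@H:4]([CH2:3]c1c(cc2C[C@](C(=O)c2c1Cl)(CC)C1CCCC1)OCC(=O)O)C(=O)OC)[Br:6]>>[PdH:2]<-1(<-[C:1]2N(C(=C(C)N2C)C)C)(<-[CH:3](c2c(Cl)c3C(=O)[C@](C4CCCC4)(CC)Cc3cc2OCC(=O)O)=[CH:4]1C(=O)OC)[Br:6]`. The origin of the energies and structures is OrbMol v2 (a neural network potential). Now I read the metal. Pd2 holds C4 by a single bond, and C4 carries the methyl ester and C3. C3 carries the aryl ring and H3. The ligands on Pd2 at the start include a tetramethyl imidazolylidene carbene and bromide. That gives me a metal alkyl with a hydrogen on the carbon next door. What happens here is a beta-hydride elimination at palladium. By the drawing, Pd2-H3 forms, and C3-H3 breaks; C3 joins Pd2 as part of the bound alkene. C4 keeps its ester and C3 keeps its aryl ring.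

The drawing leaves some things open, and I put them to myself. Is H3 already in touch with the metal at the start? At the start H3 and C3 are held by Pd2 in an agostic contact, which the drawing does not show. Where do the groups stand around Pd2? At the start C4 stands across Pd2 from C1, at the end the former H3 from Br6, and no rearranged form was computed. How do the ester and the aryl ring face each other across the new alkene? The bound alkene ends with its two groups on opposite sides of the double bond.

Now I walk the geometry. Which atom holds H3 in the transition state? C3-H3 is 1.22 Å at the start and 1.64 Å at the saddle. At the transition state Pd2-H3 is 1.56 Å, at the end 1.53 Å. I turn to C3 and the metal. At the start Pd2-C3 is 2.29 Å, at the saddle point 2.22 Å. Then I follow the carbon backbone. C4-C3 runs from 1.49 Å at the start to 1.42 Å at the transition state and to 1.37 Å at the end. Pd2-C4 is 2.05 Å at the start, 2.14 Å at the transition state and 2.24 Å at the end. Last come the ligands that ride along. Pd2-C1 is 2.07 Å at the start, 2.03 Å at the saddle and 2.00 Å at the end. Pd2-Br6 goes from 2.45 Å through 2.50 Å at the saddle to 2.57 Å.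

I need the energies next. OrbMol v2 was fitted to ωB97M-V/def2-TZVPD, and a small network taught at that level on like steps corrected the electronic energies. The electronic energies hold no zero-point energy, while a hydrogen moves in this step. The zero is the starting form, with gas-phase electronic energy. This step has a 1.7 kcal/mol barrier. One initial conformer lies behind the barrier. Counted from the start, the final form is 7.0 kcal/mol lower. One barrier of the step, forward or back, is near the error of the method. That is the whole walk, from drawing to energies. Just this step of the cycle was computed.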